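Question: how far along its path does the saddle point of this step lie, how does that position go with the reaction energy, and where does the step stand among its like?

At the reactant end of the path, before any bond has started to change, there are two molecules, and the whole step is drawn as `COC(=O)[N-:6][N+:9](C)=[CH2:8].Br[C:2]#[CH:5]>>COC(=O)[N:6]1[N:9](C)[CH2:8][CH:5]=[C:2]1Br`. The step drawn here, read from left to right, is a 1,3-dipolar cycloaddition of an azomethine imine to an alkyne.

The azomethine imine `[CH2:8]=[N+:9](C)[N-:6]C(=O)OC` reacts through a chain of three atoms: N6, N9 and C8. N6 carries the formal negative charge and a methoxycarbonyl group, attached through the carbonyl carbon. N9, in the middle of the chain, carries the formal positive charge and a methyl group. It is singly bonded to N6 and doubly bonded to C8. C8 is a methylene end, with two hydrogens and no other substituent.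

The alkyne `[CH:5]#[C:2]Br` offers two atoms, C2 and C5, joined by a triple bond. C2 bears bromine and C5 bears hydrogen.

Two bonds form between the two molecules, and they join the ends of the chain to the ends of the alkyne. C8-C5 forms between the methylene end and the carbon that bears hydrogen. N6-C2 forms between the nitrogen that bears the methoxycarbonyl group and the carbon that bears bromine. Inside the chain, C8-N9 drops to a single bond. Inside the alkyne, C5-C2, a triple bond as drawn, stands as a double bond in the product. No bond is drawn as breaking, and no atom leaves.

The product `COC(=O)[N:6]1[C:2](Br)=[CH:5][CH2:8][N:9]1C` is a ring of five atoms, two nitrogens and three carbons, and it carries no formal charges. Every group keeps its place. The methoxycarbonyl group stays on N6, which is now bonded to the ring carbon C2 as well as to N9. The methyl group stays on N9, and bromine stays on C2. C5 keeps its hydrogen and is doubly bonded to C2, while C8 remains a methylene group, now between N9 and C5.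

At B3LYP-D3(BJ)/def2-SVP in the gas phase: electronic energies, counted from the complex of the two partners; a bond's progress is the share made of its change in Wiberg bond order between the path's two ends. 10.9 kcal/mol is the barrier, -58.7 kcal/mol the reaction energy. The saddle point has C8-C5 at 2.23 Å (bond order 0.31) and N6-C2 at 2.47 Å (bond order 0.18). At the saddle point the two forming bonds have come 24% of their way on the mean; its class, 57 steps computed alike, has a median of 24%, with eight of ten from 23% to 26%: this step lies at that median. Cut in two at their median reaction energy, -58.7 kcal/mol, these steps part so: the more downhill half has its saddle points at a median of 24%, the other half at 25%: in this class the two halves do not part clearly; this step is of the more downhill half. Beside two other classes computed alike, from the most downhill on, each with its median reaction energy and the median of how far the bonds have come at its saddle points: this step's own class, 57 steps: -58.7 kcal/mol, 24%; 43 steps of the kind a 4 pi electrocyclic ring closure of a pentadienyl cation: -19.5 kcal/mol, 29%; 210 steps of the kind an electrocyclic ring opening of a cyclobutene: -9.5 kcal/mol, 45%.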